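`C1[CH:8]=[CH:6][CH:9]=[CH:2]1.N#C/[CH:3]=[CH:5]/C(F)(F)F`

Groups first. The open-chain partner carries one substituent on each reacting carbon: the cyano group on C3 and the trifluoromethyl group on C5, trans across the C3-C5 double bond. The other partner is a five-membered ring. A methylene group links C8 and C2, the outer ends of the C8-C6 and C9-C2 double bonds, and C6 and C9 are the inner carbons. C8 and C2 carry one hydrogen each and no substituent. The step as drawn: `C1[CH:8]=[CH:6][CH:9]=[CH:2]1.N#C/[CH:3]=[CH:5]/C(F)(F)F>>N#C[C@H:3]1[C@@H:8]2C[C@@H:2]([CH:9]=[CH:6]2)[C@@H:5]1C(F)(F)F`

As drawn, from left to right, this step is a Diels-Alder reaction.

Reading the drawing: two bonds form, C8-C3 and C2-C5. The cyano-bearing carbon ends up on C8, and the trifluoromethyl-bearing carbon on C2. C6-C9 rises to a double bond, while C8-C6, C9-C2 and C3-C5 each drop to a single bond. The methylene carbon stays as a one-atom bridge between C8 and C2.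

The saddle point and the minima on both sides were optimised at B3LYP-D3(BJ)/def2-SVP in the gas phase, and every other level here is a single point on those geometries. At the saddle point the reacting atoms form a ring of six atoms, and the transition state is endo, with the cyano group as the reference group.

What is open: how high is the barrier at the geometry's own level, what do the other levels give for this same saddle point, and how far apart do the numbers lie?

Convention for these notes: unless something else is named, an energy here is an electronic energy at B3LYP-D3(BJ)/def2-SVP in the gas phase, and a barrier is counted from the separated molecules.

Start with the level that produced the structures: the calculation gives a barrier of 5.4 kcal/mol in electronic energy above the separated molecules at B3LYP-D3(BJ)/def2-SVP in the gas phase. The first single point comes to a barrier of 15.7 kcal/mol in electronic energy above the separated molecules at B3LYP/def2-SVP//B3LYP-D3(BJ)/def2-SVP in the gas phase. The second single point comes to a barrier of 11.3 kcal/mol in electronic energy above the separated molecules at ωB97X-D/6-311+G(d,p)//B3LYP-D3(BJ)/def2-SVP in the gas phase.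

Now the reaction energies, in the same order. The geometry's own level has a -32.8 kcal/mol reaction energy in electronic energy between the separate, relaxed molecules of the two sides at B3LYP-D3(BJ)/def2-SVP in the gas phase. The first single point has a -23.4 kcal/mol reaction energy in electronic energy between the separate, relaxed molecules of the two sides at B3LYP/def2-SVP//B3LYP-D3(BJ)/def2-SVP in the gas phase. The second has a -36.0 kcal/mol reaction energy in electronic energy between the separate, relaxed molecules of the two sides at ωB97X-D/6-311+G(d,p)//B3LYP-D3(BJ)/def2-SVP in the gas phase.

Now the shifts of the barrier against the geometry's own level. Taking the dispersion term on its own, at B3LYP-D3(BJ)/def2-SVP, in electronic energy, the D3(BJ) dispersion term lowers the barrier, counted from the separated molecules, by 10.3 kcal/mol. For the second single point, in electronic energy in the gas phase, the change from B3LYP-D3(BJ)/def2-SVP to ωB97X-D/6-311+G(d,p)//B3LYP-D3(BJ)/def2-SVP raises the barrier, counted from the separated molecules, by 5.9 kcal/mol.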